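Question: how does the six-membered lactone `O=[C:2]1[CH2:9][CH:8]=[CH:4][C@@H:5](C(F)(F)F)[O:1]1` come apart into `O=C=O` and the diene `C=C/C=C\C(F)(F)F`, and how high is the climb?

The forecaster thought at once of a cycloreversion in which six electrons move round the ring. As drawn, C9-C2 breaks and C5-O1 breaks. C9-C8 and C4-C5 each rise to a double bond, O1-C2 rises to a double bond, and C8-C4 drops to a single bond. The trifluoromethyl group stands on C5.

The forecaster reasoned that the loss of carbon dioxide should release much energy. From that it expected the transition state to come early, with both scissile bonds stretched but still some way from broken. The forecaster judged the bond from the ring oxygen to C5 to be polar, and it thought that the leaving oxygen would be steadied by the carbon dioxide taking shape. The forecaster assumed that the carbon-carbon bond to the carbonyl carbon would break more reluctantly. For the barrier, the forecaster argued that the trifluoromethyl group should work against positive charge on C5 and should push the barrier up somewhat. The forecaster thought that conjugation in the growing diene and the driving force of the departing carbon dioxide would keep the barrier moderate.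

Now to the geometry of the optimised saddle point, which carries a single imaginary frequency of 629i cm-1. The carbon-carbon bond starts with C9-C2 measuring 1.52 Å at the reactant end of the path, and the stretched structure has C9-C2 measuring 1.82 Å at the transition state. On this distance, the forecast of 2.15 Å for C9-C2 is 0.33 Å longer than the calculated value. The carbon-oxygen bond comes next, with C5-O1 measuring 1.42 Å at the reactant end of the path and then C5-O1 measuring 2.15 Å at the transition state. The forecast of 2.10 Å for C5-O1 is 0.05 Å shorter than the calculated value and counts as a hit.

How far have the two bonds come in terms of bonding? A word on terms: by bond order is meant the Wiberg bond order in the IAO basis, by charge the IAO charge, at B3LYP-D3(BJ)/def2-SVP. The analysis assigns a C9-C2 bond order of 0.56 at the transition state and a C5-O1 bond order of 0.28. In terms of progress, C9-C2 has made 42% of its change in bond order, while C5-O1 has made 70% of its change in bond order. For the pair, on average the two breaking bonds stand at 56% of their change in bond order. Where the saddle point lies on the path is thereby settled: the blind forecast that the transition state would be early does not hold: this is a central transition state.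

The remaining bonds of the ring can be read in the same way. The two growing double bonds of the diene show a C9-C8 bond order of 1.34 at the transition state and a C4-C5 bond order of 1.48. Between them stands a C8-C4 bond order of 1.40, and the carbon dioxide fragment has an O1-C2 bond order of 1.52. As to the course of events, along the path the bonds change in one stage, with a synchronicity of 0.75 at the transition state.

What remains is the energy. The convention is this: unless something else is named, an energy here is an electronic energy at ωB97M-V/def2-TZVP on geometries from B3LYP-D3(BJ)/def2-SVP in the gas phase, and a barrier is counted from the minimum at the reactant end of the path. Between the two ends the calculation finds a reaction energy of 3.7 kcal/mol in electronic energy between the minima at the two ends of the path at ωB97M-V/def2-TZVP//B3LYP-D3(BJ)/def2-SVP in the gas phase. At this level and between these minima, the large release of energy that the forecaster expected does not appear. The climb to the saddle point comes out as a barrier of 57.4 kcal/mol in electronic energy above the minimum at the reactant end of the path at ωB97M-V/def2-TZVP//B3LYP-D3(BJ)/def2-SVP in the gas phase. Against that number, the blind forecast of 40.0 kcal/mol for the barrier in electronic energy above the minimum at the reactant end of the path at ωB97M-V/def2-TZVP//B3LYP-D3(BJ)/def2-SVP in the gas phase lies 17.4 kcal/mol under the calculated value.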